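`CO/[CH:7]=[CH:6]/[CH:1]=[CH:9]/CCC/[CH:3]=[CH:8]/Cl`

A methoxy group sits on C7 and a chlorine atom on C8, while a chain of three methylene groups links C9 to C3: `CO/[CH:7]=[CH:6]/[CH:1]=[CH:9]/CCC/[CH:3]=[CH:8]/Cl>>CO[C@@H:7]1[CH:6]=[CH:1][C@@H:9]2CCC[C@@H:3]2[C@H:8]1Cl`. The step drawn here, read from left to right, is an intramolecular Diels-Alder reaction. C7, C6, C1 and C9 make up the diene, and C3 and C8 carry the other double bond. The bonds C7-C8 and C9-C3 form. C6-C1 rises to a double bond, while C7-C6, C1-C9 and C8-C3 each drop to a single bond. The product as drawn holds a six-membered ring fused to a five-membered ring. At the saddle point the ring fusion is cis.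

The forecaster mistakenly reasoned that the methoxy group would make the C7 end of the diene electron rich, though the end that such a donor enriches is the far one, C9. The forecaster thought that the chlorine on C8 would be only a weak acceptor. From these premises it reasoned that the two substituted carbons would bond to each other with matching polarization, and that this would lower the barrier somewhat. The forecaster argued that the tether would add a slight cost at the transition state. The forecaster concluded that the barrier should be that of a moderately activated diene meeting a weakly activated dienophile. The forecaster reasoned that trading two pi bonds for two sigma bonds should be strongly downhill. It expected the cis-fused rings to trim that release.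

Unless the sentence names something else, read every energy as electronic energy at ωB97M-V/def2-TZVP on geometries from B3LYP-D3(BJ)/def2-SVP in the gas phase and every barrier as measured from the reactant at its lowest located minimum. The calculation places the saddle point at a 30.7 kcal/mol barrier above the reactant at its lowest located minimum, in electronic energy at ωB97M-V/def2-TZVP//B3LYP-D3(BJ)/def2-SVP in the gas phase. The blind forecast of 28.0 kcal/mol for the barrier in electronic energy above the reactant at its lowest located minimum at ωB97M-V/def2-TZVP//B3LYP-D3(BJ)/def2-SVP in the gas phase proved 2.7 kcal/mol too low.

Zero-point energy is the vibrational energy that a molecule retains in its lowest vibrational state. With this term the climb comes to a 31.4 kcal/mol barrier above the reactant at its lowest located minimum, in electronic energy with zero-point energy at ωB97M-V/def2-TZVP//B3LYP-D3(BJ)/def2-SVP in the gas phase. Enthalpy gives a 30.0 kcal/mol barrier above the reactant at its lowest located minimum, in enthalpy at ωB97M-V/def2-TZVP//B3LYP-D3(BJ)/def2-SVP in the gas phase. Free energy brings a 34.9 kcal/mol barrier above the reactant at its lowest located minimum, in free energy (harmonic, 1 atm) at ωB97M-V/def2-TZVP//B3LYP-D3(BJ)/def2-SVP in the gas phase. The low modes, handled after Grimme, bring a 33.7 kcal/mol barrier above the reactant at its lowest located minimum, in free energy (low modes after Grimme, 1 atm) at ωB97M-V/def2-TZVP//B3LYP-D3(BJ)/def2-SVP in the gas phase. Under the other standard state, the harmonic free energy stands at a 34.9 kcal/mol barrier above the reactant at its lowest located minimum, in free energy (harmonic, 1 M) at ωB97M-V/def2-TZVP//B3LYP-D3(BJ)/def2-SVP in the gas phase, and the low-mode free energy stands at a 33.7 kcal/mol barrier above the reactant at its lowest located minimum, in free energy (low modes after Grimme, 1 M) at ωB97M-V/def2-TZVP//B3LYP-D3(BJ)/def2-SVP in the gas phase.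

The count can also start elsewhere. The path of this step begins at a minimum of its own, and from there the climb comes to a 28.1 kcal/mol barrier above the minimum at the reactant end of the path, in electronic energy at ωB97M-V/def2-TZVP//B3LYP-D3(BJ)/def2-SVP in the gas phase.

The step carries a -37.1 kcal/mol reaction energy between the minima at the two ends of the path, in electronic energy at ωB97M-V/def2-TZVP//B3LYP-D3(BJ)/def2-SVP in the gas phase. It also carries a -31.8 kcal/mol reaction energy between the minima at the two ends of the path, in electronic energy at B3LYP-D3(BJ)/def2-SVP in the gas phase. The reaction shows a -34.6 kcal/mol reaction energy between the reactant and the product, each at its lowest located minimum, in electronic energy at ωB97M-V/def2-TZVP//B3LYP-D3(BJ)/def2-SVP in the gas phase. The blind forecast of -36.0 kcal/mol for the reaction energy in electronic energy between the reactant and the product, each at its lowest located minimum at ωB97M-V/def2-TZVP//B3LYP-D3(BJ)/def2-SVP in the gas phase proved 1.4 kcal/mol too low, which counts as a hit.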